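Bonds to make and break, by atom label, for this one: `c1coc([C@H:2]2[N:9]=[CH:1][CH2:5]2)c1>>c1coc(/[CH:2]=[N:9]/[CH:1]=[CH2:5])c1`. The step drawn here, read from left to right, is a four-electron ring opening of a 1-azetine.

Reactant first. It is a four-membered ring of C2, N9, C1 and C5, with one double bond in it, C1-N9. C2 is the drawn stereocentre: it bears one hydrogen and a furan ring, attached through the furan carbon next to the furan oxygen, and its two ring neighbours are N9 and C5. N9 carries no hydrogen and has C2 and C1 as its neighbours. C1 bears one hydrogen. C5 is the ring's methylene, with two hydrogens, and it links C1 to C2. None of the furan atoms is labelled, and the furan bonds are drawn alike on both sides, so the reacting atoms are the four in the small ring.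

Now the bond list. C5-C2 breaks, and it is the one connection between atoms that is lost. Nothing forms between atoms that were unconnected. The other three entries are changes of order along the remaining chain: C5-C1 rises to a double bond, N9-C2 rises to a double bond, and C1-N9 drops to a single bond.

Product: `[CH2:5]=[CH:1]/[N:9]=[CH:2]/c1ccco1`, an open chain of C5, C1, N9 and C2 with a double bond at each end, the two joined through N9. C2 now bears the furan ring and one hydrogen, with the stereocentre gone, and the furan ring and C1 are drawn trans across N9-C2. C5 is a methylene end, and C1 keeps one hydrogen.

Gas phase, electronic energies, barriers from the reactant at its lowest located minimum; the geometries come from B3LYP-D3(BJ)/def2-SVP. -1.4 kcal/mol: by so much this step's barrier moves from B3LYP-D3(BJ)/def2-SVP, 24.8 kcal/mol, to B3LYP-D3(BJ)/def2-TZVP, 23.4 kcal/mol. Of its class 328 steps are computed alike: for them that move has a median of -1.3 kcal/mol, and eight of ten lie between -1.7 kcal/mol and -0.7 kcal/mol: this step lies inside that span. What to allow for on a next step of this class computed alike: 0.6 kcal/mol around the barrier at B3LYP-D3(BJ)/def2-SVP with the class's median added, as in eight of ten or more of these steps. This step's own sum, 23.5 kcal/mol, misses its barrier at B3LYP-D3(BJ)/def2-TZVP by 0.1 kcal/mol: within the allowance.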